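The bonds that have to be made and broken can be read off the reaction as drawn, `CCCc1ccc[c:9]([O:1][C:3](C)=[S:6])c1>>CCCc1ccc[c:9]([S:6][C:3](C)=[O:1])c1`: C9-S6 forms and C9-O1 breaks. In the same step O1-C3 rises to a double bond and C3-S6 drops to a single bond. In the reactant O1 bridges the ring and C3, while S6 is bound to C3 alone; in the product S6 is the bridge and O1 is bound to C3 alone. C9 and S6 are not bonded at the start of the arrow, and C9 and O1 are not bonded at its end, so C9 has to pass from one end of the O1-C3-S6 chain to the other. C3 keeps its methyl group throughout, and the propyl group stands meta to C9 on the ring and takes no part in these bond changes. As drawn, from left to right, this step is a 1,3 shift of an aryl group from oxygen to sulfur in O-aryl thiono compounds.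

The saddle point of this step and the minima on both sides were optimised at B3LYP-D3(BJ)/def2-SVP, and every other level in this discussion is a single point on those geometries. The discussion concerns these levels and this one saddle point, and it ranks none of them. How high is the saddle point above the reactant at the level of the optimisation? What do the other levels give for it? And what becomes of the reaction energy?

For the discussion below, unless the sentence names something else, read every energy as electronic energy at B3LYP-D3(BJ)/def2-SVP in the gas phase and every barrier as measured from the reactant at its lowest located minimum. The calculation gives the step a 42.4 kcal/mol barrier above the reactant at its lowest located minimum, in electronic energy at B3LYP-D3(BJ)/def2-SVP in the gas phase. The first single point yields a 43.4 kcal/mol barrier above the reactant at its lowest located minimum, in electronic energy at PBE0-D3(BJ)/def2-SVP//B3LYP-D3(BJ)/def2-SVP in the gas phase. The second, with the same basis set, yields a 46.7 kcal/mol barrier above the reactant at its lowest located minimum, in electronic energy at ωB97X-D/def2-SVP//B3LYP-D3(BJ)/def2-SVP in the gas phase. The third, with a different basis set, assigns the step a 44.3 kcal/mol barrier above the reactant at its lowest located minimum, in electronic energy at ωB97M-V/def2-TZVP//B3LYP-D3(BJ)/def2-SVP in the gas phase.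

Now the reaction energies, which place the product against the reactant. The level of the optimisation gives a -11.5 kcal/mol reaction energy between the reactant and the product, each at its lowest located minimum, in electronic energy at B3LYP-D3(BJ)/def2-SVP in the gas phase. The first single point yields a -11.5 kcal/mol reaction energy between the reactant and the product, each at its lowest located minimum, in electronic energy at PBE0-D3(BJ)/def2-SVP//B3LYP-D3(BJ)/def2-SVP in the gas phase. The second yields a -10.8 kcal/mol reaction energy between the reactant and the product, each at its lowest located minimum, in electronic energy at ωB97X-D/def2-SVP//B3LYP-D3(BJ)/def2-SVP in the gas phase. The third yields a -12.2 kcal/mol reaction energy between the reactant and the product, each at its lowest located minimum, in electronic energy at ωB97M-V/def2-TZVP//B3LYP-D3(BJ)/def2-SVP in the gas phase.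

What remains is the shift of each barrier against the level of the optimisation, in the same order. Starting with the first single point, from B3LYP-D3(BJ)/def2-SVP to PBE0-D3(BJ)/def2-SVP//B3LYP-D3(BJ)/def2-SVP the barrier, counted from the reactant at its lowest located minimum, moves by 1.0 kcal/mol: the two values count as about the same; both barriers are in electronic energy in the gas phase. For the second, from B3LYP-D3(BJ)/def2-SVP to ωB97X-D/def2-SVP//B3LYP-D3(BJ)/def2-SVP the barrier, counted from the reactant at its lowest located minimum, rises by 4.3 kcal/mol; both barriers are in electronic energy in the gas phase. For the third, from B3LYP-D3(BJ)/def2-SVP to ωB97M-V/def2-TZVP//B3LYP-D3(BJ)/def2-SVP the barrier, counted from the reactant at its lowest located minimum, rises by 1.9 kcal/mol; both barriers are in electronic energy in the gas phase.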